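The forecaster thought at once of a four-electron ring closure, a diene folding its two ends onto each other. The structures are simple to read. The reactant is `C[C:6](=[C:5](O)O)/[CH:7]=[CH:8]\N`: a chain of four carbons, C5, C6, C7 and C8, in which C5 bears two hydroxyl groups, C6 a methyl group and C8 an amino group. The product is `C[C:6]1=[CH:7][C@H:8](N)[C:5]1(O)O`, a four-membered ring. Between the two pictures C5-C8 forms. C5-C6 drops to a single bond, C6-C7 rises to a double bond, and C7-C8 drops to a single bond. Nothing is lost from the molecule, and the four reacting atoms make up the ring of the transition state.

The forecaster reasoned that trading a conjugated chain for a small ring should cost energy. It reasoned that the product would therefore lie above the reactant, and that the transition state should be late. On that ground it expected C5-C8 to be rather short at the saddle point. The forecaster judged that the amino group and the two hydroxyl groups would both push electrons toward the ends that have to meet. It expected these ends to repel each other somewhat, so that the barrier should come out a little above what it held to be usual for an unsubstituted diene. The methyl group was thought to matter hardly at all.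

Now to the saddle point itself. For the geometry, the calculation gives a C5-C8 distance of 2.26 Å at the transition state. A word on the bookkeeping of electrons: the charges are IAO charges and the bond orders are of Wiberg's kind, in the IAO basis, at B3LYP-D3(BJ)/def2-SVP on the data set's geometries. The calculation finds C5-C8 with a bond order of 0.42 at the transition state, and C5-C8 has made 43% of its change in bond order. Around the ring it gives C5-C6 with a bond order of 1.26, C6-C7 with a bond order of 1.51 and C7-C8 with a bond order of 1.31. At the two ends that meet, it puts a charge of 0.32 e on C5 and a charge of -0.06 e on C8.

What does the closure cost? On the convention: barriers are counted from the reactant as the data set optimised it on its own; unless something else is named they are given in electronic energy, in the gas phase, at B3LYP-D3/TZVP. The energies are the RGD1 data set's own, at B3LYP-D3/TZVP; the set assigned the saddle point to this reaction with a trained classifier and reports no path followed from it at a DFT level; bond orders and charges are ours, at B3LYP-D3(BJ)/def2-SVP on the data set's geometries. For the forward direction the calculation gives a 51.9 kcal/mol barrier in electronic energy at B3LYP-D3/TZVP in the gas phase (above the reactant as the data set optimised it on its own). Between the two sides it gives a reaction energy of 10.9 kcal/mol in electronic energy at B3LYP-D3/TZVP in the gas phase (between the molecules of the two sides, each as the data set optimised it on its own). For the way back, the opening of the ring, it gives a 41.1 kcal/mol reverse barrier in electronic energy at B3LYP-D3/TZVP in the gas phase (above the product as the data set optimised it on its own).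

That leaves the three guesses, item by item. On the new bond: the blind forecast of 2.12 Å for C5-C8 at the transition state came out 0.14 Å too short, which counts as a hit. On where the saddle point stands: the blind forecast that the transition state would be late does not hold: the saddle point is central. On the height of the climb: the blind forecast of 39.0 kcal/mol for the barrier in electronic energy at B3LYP-D3/TZVP in the gas phase (above the reactant as the data set optimised it on its own) came out 12.9 kcal/mol too low.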